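`CO[C:2]1=[CH:7][CH:4]=[CH:5][CH2:8][S:6](=O)(=O)[CH2:9]1>>CO[C:2](/[CH:7]=[CH:4]\[CH:5]=[CH2:8])=[CH2:9].O=[S:6]=O`

`O=[N+]([O-])c1cccc([C:2]2=[CH:7][CH:4]=[CH:5][CH2:8][S:6](=O)(=O)[CH2:9]2)c1>>O=[N+]([O-])c1cccc([C:2](/[CH:7]=[CH:4]\[CH:5]=[CH2:8])=[CH2:9])c1.O=[S:6]=O`

Each of the two reactions drawn here, read from left to right, is a cheletropic loss of sulfur dioxide from a 2,7-dihydrothiepine 1,1-dioxide to a hexa-1,3,5-triene whose middle double bond is cis along the chain.

The single change between the two drawings sits on C2: the methoxy member has a methoxy group there, bonded through its oxygen, and the 3-nitrophenyl member has a benzene ring bonded through one ring carbon, with the nitro group meta to that carbon. The rest of the two reactants is identical. Each reactant is a seven-membered ring holding one sulfur atom with two oxygens on it. Going round the ring: S6, C8, C5, C4, C7, C2, C9, back to S6. C8 and C9 are the methylene carbons on either side of the sulfur, and the ring double bonds are C7-C2 and C5-C4.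

In both members, C8-S6 breaks and C9-S6 breaks, and the drawing has no new bond between atoms that were unconnected. Sulfur leaves with its two oxygens as sulfur dioxide, one of the two products. The six carbons C9, C2, C7, C4, C5 and C8 remain as an open chain, the other product, with C9 and C8 as its methylene ends. C8-C5 rises to a double bond, C4-C7 rises to a double bond, and C2-C9 rises to a double bond. C5-C4 drops to a single bond, and C7-C2 drops to a single bond.

Position of the group: C2 has no bond to S6, but it is bonded to C9, which loses its bond to S6. So the group stands next to a carbon that loses a bond, and it stays on C2 in the triene.

A gap is called only where it is larger than 1.0 kcal/mol; the geometries come from B3LYP-D3(BJ)/def2-SVP for both kinds of energy, the harmonic frequencies from the same level; for either member a barrier is the height above the reactant at its lowest located minimum; the level B3LYP-D3(BJ)/def2-SVP and the gas phase apply to every barrier here; a free energy here means 298.15 K and an ideal gas at 1 atm for every molecule.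

The methoxy member's barrier stands at 17.4 kcal/mol and the 3-nitrophenyl member's at 21.2 kcal/mol in electronic energy; the methoxy member's is the lower by 3.8 kcal/mol.

The methoxy member comes to a barrier of 14.6 kcal/mol in free energy, the 3-nitrophenyl member to one of 17.3 kcal/mol; between the two lies a gap of 2.7 kcal/mol, the methoxy member being the lower.

With the change of the kind of energy the methoxy member's barrier moves by -2.8 kcal/mol and the 3-nitrophenyl member's by -3.9 kcal/mol; the gap between the two, counted as the 3-nitrophenyl member's barrier less the methoxy member's, changes from +3.8 kcal/mol to +2.7 kcal/mol, by 1.1 kcal/mol.

Taking the counted pairs of the class together, 128 pairs of 92 reactions, a barrier's move has a median size of 4.3 kcal/mol, a gap's move one of 0.4 kcal/mol, and eight of ten gaps move by no more than 0.8 kcal/mol; among the 67 pairs with a called gap in electronic energy the order is the same in free energy for 53, the other way round for none and too close to call for 14; this pair is one of those counted.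

If a further pair of this class is in question, what the gap is in electronic energy serves as the estimate in free energy, and eight of ten stay within 0.8 kcal/mol of that; a barrier by itself moves by 4.3 kcal/mol in the median, at least twice as far as a gap (0.4 kcal/mol); none of these numbers says how accurate the harmonic treatment is.

The gap of this pair moves by 1.1 kcal/mol, which lies beyond the 0.8 kcal/mol that covers eight cases of ten; and the order stands: the lower barrier is the methoxy member's in electronic energy and in free energy.

How often such an estimate holds was counted on some computed cases of the class; for further cases it may hold less often.

On the same geometries the more reliable ωB97M-V/def2-TZVP gives electronic barriers of 34.6 kcal/mol for the methoxy member and 38.2 kcal/mol for the 3-nitrophenyl member.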